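`CC(C)C[C:7]#[C:8][CH2:6][S:9][CH:5]=[CH2:1]`

An isobutyl chain sits on the alkyne carbon C7 in the step drawn as `CC(C)C[C:7]#[C:8][CH2:6][S:9][CH:5]=[CH2:1]>>CC(C)C[C:7]([CH2:1][CH:5]=[S:9])=[C:8]=[CH2:6]`. C7 is triple-bonded to C8, and C8 carries the methylene C6. C6 is tied to the sulfur S9. On the other side of S9 stands a vinyl group, with C5 bonded to sulfur and C1 as its terminal methylene. Read from left to right, C1-C7 forms and S9-C6 breaks. C5-S9 rises to a double bond, C1-C5 drops to a single bond, C7-C8 drops from a triple to a double bond, and C6-C8 gains double-bond character. The reacting atoms C1, C5, S9, C6, C8 and C7 form a ring of six atoms in the transition state.

The step drawn here, read from left to right, is a propargyl Claisen-type [3,3]-sigmatropic rearrangement to an allene.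

From these structures the forecaster expected the electrons to shift around that loop in a single event. It reasoned that no intermediate should appear, so the path should run in one stage. The forecaster judged S9-C6 the weak link of the loop, so that bond should change before C1-C7. The forecaster thought the new thioaldehyde group high in energy, so the reaction should not run strongly downhill and the transition state should sit central. The forecaster reasoned that the weak sulfur bond should lower the barrier and that bending the alkyne at C7 should raise it.

Now to the calculation, where the level is B3LYP-D3(BJ)/def2-SVP in the gas phase, the energies are given in electronic energy and a barrier is counted from the minimum at the reactant end of the path, unless something else is named. Bond orders are Wiberg bond orders in the IAO basis. The blind forecast that the path would run in one stage holds: the path runs in one stage.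

Where does the transition state lie? The transition state lies at 47% of the stretch of the path in which the bonds change. Watch C1-C7 and S9-C6 there: at 47% of the stretch of the path in which the bonds change, the electronic energy at B3LYP-D3(BJ)/def2-SVP in the gas phase is 22.0 kcal/mol above the minimum at the reactant end of the path, with C1-C7 at 2.10 Å (bond order 0.40), S9-C6 at 2.32 Å (0.47). Concerning its place by bond order, the blind forecast that the transition state would be central holds: the two forming and breaking bonds have made 46% of their change in bond order at the transition state, on average: by that measure (under 40% early, over 60% late) it is central; where it lies on the way, in per cent of the stretch, is another measure.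

Each bond also has its own mark along the way. S9-C6 reaches half of its change at 46% of the stretch of the path in which the bonds change, and C1-C7 reaches half of its change at 52% of that stretch. As for the sequence of the two bonds, the blind forecast that S9-C6 would change before C1-C7 along the path has the numbers leaning its way: they put S9-C6 ahead, though not by enough on every measure for a firm call.

The computed climb comes out as a barrier of 28.2 kcal/mol at ωB97M-V/def2-TZVP//B3LYP-D3(BJ)/def2-SVP in the gas phase, in electronic energy, above the minimum at the reactant end of the path. Beside it stands a barrier of 22.0 kcal/mol at B3LYP-D3(BJ)/def2-SVP in the gas phase, in electronic energy, above the minimum at the reactant end of the path. The blind forecast of 26.0 kcal/mol for the barrier in electronic energy above the minimum at the reactant end of the path at B3LYP-D3(BJ)/def2-SVP in the gas phase lies 4.0 kcal/mol over the calculated value.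

Then look again at C1-C7 and S9-C6: at 99% of the stretch of the path in which the bonds change, the electronic energy at B3LYP-D3(BJ)/def2-SVP in the gas phase is 1.7 kcal/mol above the minimum at the reactant end of the path, with C1-C7 at 1.56 Å (bond order 0.91), S9-C6 at 2.93 Å (0.04). At 99% of that stretch the path is not yet at its end: the energy there lies 7.0 kcal/mol above the minimum at the product end of the path. The step as drawn has a reaction energy of -5.3 kcal/mol at B3LYP-D3(BJ)/def2-SVP in the gas phase, in electronic energy, between the minima at the two ends of the path.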